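`Clc1ccc(-[n:1]2[n:7][n:3][c:8](-c3ccccc3)[n:9]2)cc1`

C8-N3 and N1-N7 are the bonds at issue in `Clc1ccc(-[n:1]2[n:7][n:3][c:8](-c3ccccc3)[n:9]2)cc1>>Clc1ccc([N-:1][N+:9]#[C:8]c2ccccc2)cc1.[N:7]#[N:3]`. The step drawn here, read from left to right, is a loss of dinitrogen from a 2-substituted tetrazole to a nitrile imine.

What is the molecule on the left? `Clc1ccc(-[n:1]2[n:7][n:3][c:8](-c3ccccc3)[n:9]2)cc1` is a five-membered ring of four nitrogen atoms and one carbon atom. Going round it, N1 is joined to N7, N7 to N3, N3 to C8, C8 to N9, and N9 back to N1. No atom of the ring has a formal charge as drawn.

What sits on the ring atoms? N1 carries a phenyl ring with a chlorine atom para to the point of attachment, and C8 carries an unsubstituted phenyl ring. N7, N3 and N9 carry no group.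

Which bonds are gone, and which are new? C8-N3 breaks, and N1-N7 breaks. Both lie in the five-membered ring, and the two breaks cut it into two fragments. No bond joins atoms that were apart on the left: every bond on the product side links atoms that are already neighbours there. C8-N9 is drawn as a triple bond on the product side, and N7-N3 is as well.

What are the two molecules on the right? `Clc1ccc([N-:1][N+:9]#[C:8]c2ccccc2)cc1` is an open chain of N1, N9 and C8, in that order. N1 has a formal negative charge and N9 a formal positive charge. The neighbours of N1 are N9 and the chlorophenyl ring; those of C8 are N9 and the phenyl ring. `[N:7]#[N:3]` is dinitrogen, made up of N7 and N3.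

A reaction energy is the difference between the separate, relaxed molecules of the two sides; the energies are electronic, in the gas phase; one set of geometries, optimised at B3LYP-D3(BJ)/def2-SVP, serves both levels. The reaction energy of this step is 16.6 kcal/mol at B3LYP/def2-SVP, 20.9 kcal/mol at B3LYP-D3(BJ)/def2-SVP; that is a shift of +4.3 kcal/mol. For this class (274 counted steps), the median shift is +3.6 kcal/mol, with eight of ten between +2.9 kcal/mol and +4.3 kcal/mol; among those counted, this step lies at the upper end of that span. On a further step of the class, the reaction energy at B3LYP-D3(BJ)/def2-SVP is estimated as the one at B3LYP/def2-SVP plus 3.6 kcal/mol, with a margin of 0.7 kcal/mol, as far as that span reaches from the median; it is the shift's spread that the margin measures: how near either level comes to the true value is another matter. This step by the rule: 16.6 kcal/mol plus 3.6 kcal/mol comes to 20.2 kcal/mol; the calculation at B3LYP-D3(BJ)/def2-SVP has 20.9 kcal/mol, a gap of 0.7 kcal/mol, inside the margin.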